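`Clc1cccc([C@H:11]2[CH2:7][C@H:6]3[CH:9]=[CH:8][C@@H:3]2[CH:5]=[CH:1]3)c1`

Start with what sits on the reacting atoms in this reaction: C11 carries a hydrogen and a chlorophenyl ring, with the chlorine meta to C11, and its neighbour C7 carries two hydrogens: `Clc1cccc([C@H:11]2[CH2:7][C@H:6]3[CH:9]=[CH:8][C@@H:3]2[CH:5]=[CH:1]3)c1>>Clc1cccc([CH:11]=[CH2:7])c1.[cH:6]1[cH:9][cH:8][cH:3][cH:5][cH:1]1`. As drawn, from left to right, this step is a retro-Diels-Alder loss of an alkene from a bicyclooctadiene to an arene.

What does the skeleton of the reactant look like? You have two bridgehead carbons, C3 and C6, and each of them carries one hydrogen. Three bridges join them. One bridge runs through C8 and C9, with a double bond between those two atoms. A second runs through C5 and C1, again with a double bond between them. The third is the saturated bridge, C11 and C7. So C3 is bonded to C8, C5 and C11, while C6 is bonded to C9, C1 and C7. The four alkene carbons carry one hydrogen each, and the chlorophenyl ring on C11 is the only substituent on the whole skeleton. None of its bonds stands among those that change.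

Which bonds have to go? C6-C7 breaks and C3-C11 breaks. These two bonds are all that tie the saturated bridge to the bridgeheads, so one molecule on the left gives two on the right.

And what is new on the right? C11-C7 rises to a double bond, with C11 bearing the chlorophenyl ring and one hydrogen, and C7 now a methylene end. The atoms C6, C9, C8, C3, C5 and C1 make up a benzene ring, each bearing one hydrogen: C6-C9, C6-C1, C8-C3 and C3-C5 gain double-bond character, and C9-C8 and C5-C1, drawn double on the left, are now ring bonds of benzene.

In this class one molecule passes through the saddle point; level, geometries and harmonic frequencies: B3LYP-D3(BJ)/def2-SVP, gas phase; both barriers count from the reactant at its lowest located minimum. Vibrations keep half a quantum each even at absolute zero: the zero-point energy; its change on the way to the saddle point goes into the barrier. This reaction's barrier: 23.6 kcal/mol in electronic energy, 21.1 kcal/mol with zero-point energy; the correction is -2.5 kcal/mol. 113 reactions of the class are counted: their median correction is -2.7 kcal/mol, and four of five run from -3.0 kcal/mol to -2.5 kcal/mol. Among these reactions a correction of -2.7 kcal/mol brought the electronic barrier to the one with zero-point energy, within a margin of 0.3 kcal/mol, in at least four cases in five. Here: 23.6 kcal/mol less 2.7 kcal/mol leaves 20.9 kcal/mol, against 21.1 kcal/mol computed: 0.2 kcal/mol apart, inside the margin. B3LYP-D3(BJ)/def2-SVP puts this step's electronic barrier too low: on the same geometries ωB97M-V/def2-TZVP gives 31.8 kcal/mol.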